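`c1ccc([CH:2]=[O:4])c(-n2cccc2)c1.[RuH:3]<-1<-2<-3<-4<-56(<-[cH]7[c]1(C)[cH]2[c]5([cH]3[c]74C)C)<-[NH2:5]CC[N]6S(=O)(C)=O`

The aldehyde group C2-O4 sits on a benzene ring that carries a pyrrolyl group, bonded through its ring nitrogen, at the ortho position, and this ortho-pyrrolyl benzaldehyde meets a ruthenium amine hydride complex: `c1ccc([CH:2]=[O:4])c(-n2cccc2)c1.[RuH:3]<-1<-2<-3<-4<-56(<-[cH]7[c]1(C)[cH]2[c]5([cH]3[c]74C)C)<-[NH2:5]CC[N]6S(=O)(C)=O>>c1ccc([CH2:2][OH:4])c(-n2cccc2)c1.[Ru:3]<-1<-2<-3<-4<-56([NH:5]CC[N]6S(C)(=O)=O)<-[c]6(C)[cH]5[c]1([cH]4[c]3(C)[cH]62)C`. What happens here is a transfer of two hydrogens, one from ruthenium and one from nitrogen, to a carbonyl group. In the metal partner, N5 carries H5 and is bonded to Ru3, which also holds H3, while O4 is bonded to C2 alone. At the start Ru3 carries mesitylene and a mesylated ethylenediamine. As drawn, C2-H3 and O4-H5 form while Ru3-H3 and N5-H5 break. Behind energies and geometries stands a neural network potential named OrbMol v2. At the start and at the end the two drawn molecules make up one complex. This is a single step of the cycle, from a complex taken as formed. The aromatic ring on C2 points away from the ring ligand of Ru3, and the opposite arrangement was not computed.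

The forecaster had the drawing, the kind of step, the method and a note on the starting form, and no number. The forecaster reasoned that the methyl groups of mesitylene pushed density onto the metal and made the hydride on Ru3 more available, while the mesyl group on the far nitrogen pulled density away, yet also stabilised the amido product and made the proton on N5 more acidic. It judged C2 open and strongly electrophilic as an aldehyde carbon, tempered a little by the aryl ring and the ortho pyrrolyl group. It expected a concerted but asynchronous cyclic transfer, with H3 well ahead of H5 and the contact from N5-H5 to O4 easing the charge building on oxygen. In the gas phase, it reasoned, separated charge found no support, and O4 had to take up H5 soon after the hydride passed the saddle point. Counting from a hydrogen-bonded start, the forecaster judged the barrier modest. It weighed the gain from forming the alcohol against the loss of the metal hydride and the amine donor, with part of that cost returning through nitrogen donation in the amido product, and expected a result near neutral, slightly uphill. It pictured a fairly early transfer, with Ru3-H3 stretched only moderately and C2-H3 still long at the saddle point.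

The calculation then gives the following account, energies first. OrbMol v2 imitates ωB97M-V/def2-TZVPD, and a small network taught at that level on like steps corrected its electronic energies. The electronic energies contain no zero-point energy, and a hydrogen moves in this step. The zero is the starting form, in gas-phase electronic energy. This step carries a barrier that comes to 10.9 kcal/mol. The start is one located arrangement of the partners, in one conformer, which need not be the lowest. For the barrier the forecast came to 9.0 kcal/mol, 1.9 kcal/mol too low. The end lies 1.9 kcal/mol below the start, which leaves a return barrier of 12.8 kcal/mol. For the end minus the start the forecast was 2.0 kcal/mol, 3.9 kcal/mol too high.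

The geometry completes the account. At the transition state the hydride lies nearer to carbon than to the metal but still bridges both, and the proton is on the move. C2-H3 is 1.20 Å in the transition state, and Ru3-H3 stands at 2.03 Å at the transition state. The forecast of 1.58 Å for C2-H3 at the saddle point turned out 0.38 Å too long. The guess of 1.74 Å for Ru3-H3 at the saddle point proved 0.29 Å too short. At the saddle point N5-H5 stands at 1.13 Å, and O4-H5 stands at 1.42 Å in the transition state. Ru3-N5 is 2.10 Å at the saddle, and O4-C2 is 1.33 Å at the saddle. At the saddle point the angle Ru3-H3-C2 comes to 145°, and the angle N5-H5-O4 measures 166° at the saddle point. No bond lengths are given for the start and the end, as too few were checked. The path runs through to the alcohol, and it is less sure that no ion pair, with the hydride alone moved, lies on the way behind a saddle point of its own.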